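`NO[C:8]1([NH2:9])C[CH2:5]1.[NH:2]=[CH2:3]`

An amino group and an aminooxy group sit on C8 of a cyclopropane, and the partner is methanimine: `NO[C:8]1([NH2:9])C[CH2:5]1.[NH:2]=[CH2:3]>>[H]/[N:9]=[C:8](\C[CH2:5][CH2:3][NH2:2])ON`. The bonds that change in this step: a carbon-carbon bond forms, a hydrogen-nitrogen bond forms, a carbon-carbon bond breaks, a hydrogen-nitrogen bond breaks, a carbon-nitrogen single bond becomes a double bond and a carbon-nitrogen double bond becomes a single bond; the members of its class, steps that start from two molecules, drawn from a public data set and recomputed here, share this pattern. In the steps of one class the same bonds change and the same ones share an atom; the members have at most 10 non-hydrogen atoms.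

The cyclopropane ring consists of C8, C5 and one unlabelled methylene carbon. Beyond its ring bonds, C8 carries the oxygen of the aminooxy group and N9, the nitrogen of the amino group. N9 bears H9 and one further hydrogen. C5 is a ring methylene carbon with two hydrogens. In methanimine, C3 bears two hydrogens, and N2 bears one hydrogen and is joined to C3 by a double bond. The C5-C8 bond breaks, which opens the three-membered ring, and the C3-C5 bond forms, joining the carbon of the imine to the opened ring carbon. The C3-N2 double bond drops to a single bond. The N9-H9 bond breaks and the N2-H9 bond forms. The C8-N9 bond rises to a double bond. At the saddle point the reacting atoms C3, C5, C8, N9, H9 and N2 form a ring of six atoms. The new open chain runs from C8, now an imine carbon, through three methylene carbons, C5 and C3 among them, to N2, now an amino nitrogen bearing the former H9.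

Both barriers count from the separated molecules, at B3LYP-D3(BJ)/def2-SVP in the gas phase, with geometries and harmonic frequencies of that level; in this class two molecules meet at the saddle point. A barrier with zero-point energy is the electronic barrier plus the change in the energy that vibrations retain at absolute zero. In electronic energy the barrier is 30.8 kcal/mol, with zero-point energy 30.1 kcal/mol: this step's correction comes to -0.7 kcal/mol. Among 91 steps of this class the correction runs from -3.0 kcal/mol to -0.1 kcal/mol in four cases of five, with -1.6 kcal/mol as its median; the step told here lies inside that range. With 1.6 kcal/mol taken off, the electronic barrier met the barrier with zero-point energy within 1.5 kcal/mol in at least four of five counted steps; the same serves for a further step of the class. Here: 29.2 kcal/mol with the median correction, 30.1 kcal/mol by the calculation: 0.9 kcal/mol apart, inside the margin.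

How often such an estimate holds was counted on some computed cases of the class; for further cases it may hold less often.

B3LYP-D3(BJ)/def2-SVP puts this step's electronic barrier too low: on the same geometries ωB97M-V/def2-TZVP gives 42.2 kcal/mol.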